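In `c1cc(c(F)c2[C@](C(F)(F)F)(OC(=O)Nc21)OC[CH:3]=[CH2:9])F.[C:7](c1ccc(F)cc1)#[N+:6][O-:4]>>O(C[C@H:3]1[CH2:9][C:7](=[N:6][O:4]1)c1ccc(cc1)F)[C@@]1(c2c(ccc(c2F)F)NC(=O)O1)C(F)(F)F` the bonds to make are C9-C7 and C3-O4. As drawn, the step is a cycloaddition of a nitrile oxide to a terminal alkene. No atoms come apart: C9-C3, C7-N6 and N6-O4 are bonded on both sides of the drawing.

What sits on the reacting atoms? In the substrate, C9 is a bare methylene end, doubly bonded to C3. C3 carries one hydrogen and a methylene group, and the oxygen of that group is bonded to the ring carbon bearing the trifluoromethyl group. That carbon belongs to a six-membered ring fused to a benzene ring with two fluorines. In the fluorophenyl nitrile oxide, C7 carries the fluorophenyl ring and is triply bonded to N6. N6 bears the formal positive charge and is bonded to O4, which bears the formal negative charge. In the product C9-C3 becomes a single bond, C7-N6 is drawn as a double bond, and a five-membered ring closes. The neural network potential OrbMol v2 gave the energies and coordinates. The potential imitates ωB97M-V/def2-TZVPD. Geometries and energies both carry a correction from a small network taught on like steps at the potential's target DFT level.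

How far apart are the atoms of the new bonds at the transition state? The optimised structure has lengths of 2.16 Å for C9-C7 and 2.29 Å for C3-O4 in the transition structure. Beside them stand a C9-C7 distance of 1.50 Å at the product end of the path and a C3-O4 distance of 1.45 Å at the end of the path.

How far has each bond changed at the transition state? Here, GFN2-xTB supplied charges and Wiberg bond orders. The computed structure shows a C9-C7 bond order of 0.26 at the saddle, beside a C3-O4 bond order of 0.18. Alongside these it has a C9-C3 bond order of 1.69, a C7-N6 bond order of 2.07 and an N6-O4 bond order of 1.36.

Which molecule gives up charge? The substrate has given up electron density at the saddle point, and the fluorophenyl nitrile oxide has taken up electron density at the transition state.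

How high does the barrier lie, and where does the step finish? For the energies, the scale is gas-phase electronic energy, from the isolated molecules. The calculation yields an activation barrier of 9.6 kcal/mol. For the whole step it has an energy of reaction of -56.0 kcal/mol between the separated, relaxed molecules of both sides. The path began from one initial conformer.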